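Two molecules stand on the left of the arrow. In `FC(F)(F)[C:6]#[N+:9][O-:7]` a trifluoromethyl group sits on C6, and C6 is triple-bonded to N9. N9 carries a positive formal charge and is joined to O7, which carries a negative one. In `CN(C)C(=O)[C:1]#[N:3]` a dimethylamide group sits on C1, through its carbonyl carbon, and C1 is triple-bonded to N3. Each of the two reacting carbons thus has one substituent and one triple bond.

Written as one line, the reaction is `FC(F)(F)[C:6]#[N+:9][O-:7].CN(C)C(=O)[C:1]#[N:3]>>CN(C)C(=O)[c:1]1[o:7][n:9][c:6](C(F)(F)F)[n:3]1`. As drawn, from left to right, this step is a 1,3-dipolar cycloaddition of a nitrile oxide to a nitrile.

The drawn product, `CN(C)C(=O)[c:1]1[o:7][n:9][c:6](C(F)(F)F)[n:3]1`, carries a five-membered ring. Going round it, C1 is bonded to O7, O7 to N9, N9 to C6, C6 to N3, and N3 back to C1. Two bonds form, C6-N3 and O7-C1. The trifluoromethyl group stays on C6 and the dimethylamide group on C1, so N3 stands between the two substituted ring carbons, while O7 and N9 lie along the other side of the ring.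

Energies and bond orders come in from here on, and each needs its convention. For the energies, unless something else is named, an energy here is an electronic energy at B3LYP-D3(BJ)/def2-SVP in the gas phase, and a barrier is counted from the complex of the two partners. For the bonds, the bond orders are of Wiberg's kind, in the IAO basis.

Where does the transition state lie on the way from one end to the other? The transition state lies at 26% of the stretch of the path in which the bonds change. The atoms to watch at that point are C6 and N3, and O7 and C1. At 26% of the stretch of the path in which the bonds change the electronic energy at B3LYP-D3(BJ)/def2-SVP in the gas phase is 15.5 kcal/mol above the complex of the two partners, with C6-N3 at 1.94 Å (bond order 0.36), O7-C1 at 2.44 Å (0.16).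

How high is that climb? The calculation arrives at a barrier in electronic energy above the complex of the two partners at B3LYP-D3(BJ)/def2-SVP in the gas phase that comes to 15.5 kcal/mol. Right beside it stands a barrier in electronic energy above the complex of the two partners at ωB97M-V/def2-TZVP//B3LYP-D3(BJ)/def2-SVP in the gas phase that comes to 17.7 kcal/mol.

How far have the two forming bonds come at the transition state, taken as a pair? The two forming bonds have made 21% of their change in bond order at the transition state, on average: by that measure (under 40% early, over 60% late) it is early; where it lies on the way, in per cent of the stretch, is another measure.

Do C6-N3 and O7-C1 change together or one after the other? Along the path C6-N3 changes before O7-C1. C6-N3 is half changed at 39% of the stretch of the path in which the bonds change, and O7-C1 is half changed at 70% of that stretch. The path has a single stage.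

What do C6-N3 and O7-C1 look like near the close of the stretch? At 97% of the stretch of the path in which the bonds change the electronic energy at B3LYP-D3(BJ)/def2-SVP in the gas phase is 39.5 kcal/mol below the complex of the two partners, with C6-N3 at 1.39 Å (bond order 1.18), O7-C1 at 1.49 Å (1.01).

At 97% of that stretch the path is not yet at its end: the energy there lies 8.8 kcal/mol above the minimum at the product end of the path. The calculation assigns the step a -48.3 kcal/mol reaction energy in electronic energy between the minima at the two ends of the path at B3LYP-D3(BJ)/def2-SVP in the gas phase.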